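`c1cncc([C@@H:8]2[CH:7]=[CH:2][CH:9]=[CH:1]2)c1`

A: Start with what sits on the reacting carbons. C8 carries H8 and a pyridyl group, and its two ring neighbours, C7 and C1, carry one hydrogen each. The reaction is `c1cncc([C@@H:8]2[CH:7]=[CH:2][CH:9]=[CH:1]2)c1>>c1cncc([C:8]2=[CH:7][CH:2]=[CH:9][CH2:1]2)c1`.

B: Where is the pyridyl group joined?

A: Through one of its ring carbons, with one carbon between that point and the ring nitrogen. The nitrogen bears no label in the reaction, and the pyridyl ring stands unchanged on both sides.

B: And the other ring, on the left?

A: It has five carbons and two double bonds, one between C7 and C2 and one between C9 and C1. C8 is the ring atom with four single bonds. Both structures are neutral, with no formal charge on any atom.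

B: What stands different on the right?

A: The former H8 sits on C1, which is now a methylene carbon with two hydrogens. C8 keeps the pyridyl group, bears no hydrogen and is a double-bond carbon.

B: Where does the hydrogen travel, then?

A: To a ring neighbour. C8 and C1 are bonded in both structures, and H8 passes between those two atoms: H8-C8 breaks and H8-C1 forms in the same step.

B: What happens to the double bonds of the ring?

A: Each one takes a new place, one bond along the ring. The double bond at C1 is gone, and C8 gains one to C7, while C2 and C9 become doubly bonded to each other. C7, C2 and C9 each keep their one hydrogen.

B: Energies are electronic, at B3LYP-D3(BJ)/def2-SVP; the barrier is counted from the minimum at the reactant end of the path; each number in a solvent rests on single points at the gas-phase geometries and is set against the gas phase; 0.5 kcal/mol or less counts as about the same.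

A: For this hydrogen shift the calculation finds a barrier of 23.5 kcal/mol in the gas phase.

B: In acetonitrile the conductor-like model lowers the barrier by 0.9 kcal/mol and SMD lowers it by 1.6 kcal/mol.

A: In toluene the conductor-like model lowers the barrier by 0.5 kcal/mol and SMD lowers it by 0.8 kcal/mol: the first counts as about the same as in the gas phase.

B: In the conductor-like model the barrier comes out about the same in acetonitrile and in toluene: 0.4 kcal/mol apart.

A: Charges are IAO charges. The named atoms are the ring carbons C8, C7, C2, C9 and C1 and the hydrogen H8; at them H8-C8 breaks, H8-C1 forms, C8-C7 and C2-C9 rise to double bonds, and C7-C2 and C9-C1 drop to single bonds.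

B: Signs aside, the named atoms bear 0.19 e more charge at the transition state than at the reactant end of the path.

A: Of every 100 steps computed alike whose named atoms bear over 0.10 e more charge, signs aside, at the transition state, acetonitrile in the conductor-like model lowers the barrier in 64, leaves it about the same in 20 and raises it in 16: this step is one of the 64 with the lower barrier; in SMD acetonitrile lowers this step's barrier.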